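`Br[C:5]([CH:3]=[C:6]=[O:8])=[O:9].C[C:1]#[CH:4]>>C[c:1]1[o:9][c:5](Br)[cH:3][c:6](=[O:8])[cH:4]1`

`Br[C:5]([CH:3]=[C:6]=[O:8])=[O:9].CO[C:1]#[CH:4]>>CO[c:1]1[o:9][c:5](Br)[cH:3][c:6](=[O:8])[cH:4]1`

The two reactions shown share their class: either one, taken from left to right as drawn, is a [4+2] cycloaddition of an alpha-oxoketene with an alkyne to a 4H-pyran-4-one.

One group separates the two: the methyl member carries a methyl group on C1 of the alkyne, and the methoxy member carries a methoxy group, attached through its oxygen, on that same carbon. On the left-hand side of each reaction stand two molecules. One is the bromo alpha-oxoketene, whose C5 bears the bromine and the carbonyl oxygen O9 and whose C3 joins C5 to the ketene carbon C6. The other is a terminal alkyne, with C1 triple-bonded to C4 and a hydrogen on C4. On the right-hand side of each stands one molecule, with a six-membered ring running C1, O9, C5, C3, C6, C4. Two bonds are new on the right: O9-C1 forms and C6-C4 forms. No bonded pair of atoms is parted, but the bonds between them are redrawn. O9-C5 drops to a single bond, and C3-C6 drops to a single bond. C5-C3 rises to a double bond. C1-C4, a triple bond on the left, stands as a double bond on the right. The changed group stands directly on C1 on both sides, an atom whose bonds change: on the left an alkyne carbon, on the right the ring carbon bonded to O9 and C4.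

Two reaction energies within 1.0 kcal/mol of each other are too close to call; otherwise the more negative one is named as the lower; either member's reaction energy is a difference between the separate, relaxed molecules of the two sides: right-hand side less left-hand side; gas phase and electronic energy are common to the four reaction energies; the same structures, those optimised at B3LYP-D3(BJ)/def2-SVP, are used at both levels.

At M06-2X/def2-TZVP the methyl member shows a reaction energy of -47.5 kcal/mol, the methoxy member one of -59.6 kcal/mol: the methoxy member is lower in reaction energy by 12.1 kcal/mol.

At ωB97M-V/def2-TZVP the reaction energy of the methyl member is -47.7 kcal/mol and that of the methoxy member -60.2 kcal/mol, so that the methoxy member lies 12.5 kcal/mol lower.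

The methoxy member's reaction energy less the methyl member's equals the energy of an exchange on paper, in which the methoxy member's reaction runs forwards and the methyl member's backwards.

The shifts from M06-2X/def2-TZVP to ωB97M-V/def2-TZVP are -0.2 kcal/mol (the methyl member) and -0.6 kcal/mol (the methoxy member): the difference goes from -12.1 kcal/mol to -12.5 kcal/mol, a change of 0.4 kcal/mol.

For this class the count runs over 335 pairs, which draw on 231 reactions: 0.3 kcal/mol is the median size of a difference's change, 0.5 kcal/mol that of a reaction energy's shift; in eight pairs out of ten the change is 0.6 kcal/mol or less; ranking is possible at M06-2X/def2-TZVP for 215 pairs: at ωB97M-V/def2-TZVP the ranking comes out the same in 203, opposite in none, too close to call in 12; this pair is one of the pairs counted for the class.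

For a pair of the class that was not counted, the difference at ωB97M-V/def2-TZVP can be put equal to the one at M06-2X/def2-TZVP, a rule that is off by 0.6 kcal/mol or less eight times out of ten; the ranking is kept in 203 of 215 ranked pairs; single reaction energies are shifted more, but less than twice as much: 0.5 kcal/mol against 0.3 kcal/mol in the median; what is measured is the change of level, not the error of either level.

In this pair the difference changes by 0.4 kcal/mol, within the rule's 0.6 kcal/mol; and the methoxy member keeps the lower reaction energy from M06-2X/def2-TZVP to ωB97M-V/def2-TZVP.

How often such an estimate holds was counted on some computed cases of the class; for further cases it may hold less often.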